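How high is the barrier when these two molecules react, `c1ccc([C:6]#[N+:7][S-:1])cc1.C[C:4]#[C:3]C1OCCO1>>C[c:4]1[s:1][n:7][c:6](-c2ccccc2)[c:3]1C1OCCO1`, and what does the transition state look like?

The forecaster thought of a reactive dipole on first seeing these structures. The step drawn here, read from left to right, is a 1,3-dipolar cycloaddition of a nitrile sulfide to an alkyne. Let us read the drawing slowly before any number enters. Partner A is `[S-:1][N+:7]#[C:6]c1ccccc1`, which bears S1, C6 and N7, and partner B is `C[C:4]#[C:3]C1OCCO1`, which bears C3 and C4.

In partner A a phenyl ring stands on C6, C6 is triple-bonded to N7, and N7 is joined to S1, with the positive formal charge on N7 and the negative one on S1. In partner B, C3 and C4 share a triple bond. A methyl group stands on C4, and C3 carries a five-membered ring with two oxygen atoms. On the right of the arrow, S1, N7, C6, C3 and C4 make up one five-membered ring. The two new bonds are C6-C3 and S1-C4. The phenyl ring, the methyl group and the oxygen ring stay on the atoms that carried them, C6, C4 and C3.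

Now back to the reasoning that started from that dipole. The forecaster reasoned that a dipole with so little stability of its own should release a great deal of energy on closing such a ring. From that the forecaster concluded that the transition state should be early, with long forming bonds and small changes of shape in either partner. The forecaster expected the filled orbitals of the dipole to feed the empty orbitals of the alkyne, and mistakenly put the biggest coefficient on C6, though the highest filled orbital of a nitrile sulfide is largest on the sulfur. From that mistaken premise it reasoned that C6-C3 should be the more advanced of the two forming bonds. It expected S1-C4 to stay long, given the larger radius of sulfur. The forecaster judged the alkyne unactivated, and it reasoned that dispersion between the phenyl ring and the oxygen ring would pull the barrier down. From these points the forecaster guessed one height for the barrier and one length for each forming bond.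

Now to what the calculation gives, one item at a time, and the path itself comes first. The path has a single stage, and its saddle point carries a single imaginary frequency of 328i cm-1.

Let us look at the two new contacts in that structure. Between the two carbon atoms the optimised geometry has a C6-C3 distance of 2.35 Å at the transition state. The forecast of 2.25 Å for C6-C3 came out 0.10 Å too short, which counts as a hit. At the sulfur end of the new ring the calculation places an S1-C4 distance of 2.70 Å. The forecast of 2.55 Å for S1-C4 came out 0.15 Å too short, which counts as a hit. For comparison, the closed ring has a C6-C3 distance of 1.45 Å at the product end of the path and an S1-C4 distance of 1.73 Å. The motion across the saddle point can be split up as well. Of the stretching of the two forming bonds in the imaginary mode, C6-C3 makes up 71%.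

Now to the bonding itself, where the bond orders are of Wiberg's kind, in the IAO basis and the charges are IAO charges, at B3LYP-D3(BJ)/def2-SVP. How far have the bonds come at the saddle point? The two new bonds stand at a bond order of 0.22 for C6-C3 at the transition state and a bond order of 0.23 for S1-C4. The two drawn triple bonds stand at a bond order of 2.17 for C6-N7 and a bond order of 2.53 for C3-C4. Put as progress, C6-C3 has made 18% of its change in bond order, and S1-C4 has made 19% of its change in bond order. The two forming bonds have made 19% of their change in bond order on average. S1-C4 and C6-C3 are about equally far along at the transition state. The blind forecast that the transition state would be early holds: this is an early transition state.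

Electrons move between the molecules as well. Take the sulfur atom, which shows S1 with a charge of -0.13 e at the reactant end of the path and S1 with a charge of 0.02 e at the transition state. Across the two molecules, partner A has given up 0.05 e of charge at the transition state, and partner B has taken up 0.05 e of charge at the transition state.

That leaves the energies. For these, the setting, unless another is named: electronic energy, PBE0-D3(BJ)/def2-TZVP//B3LYP-D3(BJ)/def2-SVP, the gas phase, with a barrier measured from the separated molecules. Each partner has to be distorted into its transition-state shape, and that price comes with the climb. The electronic distortion energy of partner A at B3LYP-D3(BJ)/def2-SVP in the gas phase, 13.4 kcal/mol, is larger than that of partner B, 11.5 kcal/mol. Against that price stands the attraction between the distorted partners. The 13.4 kcal/mol of electronic energy to distort partner A, the 11.5 kcal/mol of electronic energy to distort partner B and the electronic interaction energy of -18.4 kcal/mol between them add up to the barrier of 6.5 kcal/mol in electronic energy above the separated molecules at B3LYP-D3(BJ)/def2-SVP in the gas phase. Beyond the saddle point lies the closed ring, and the whole step carries a -88.1 kcal/mol reaction energy in electronic energy between the separate, relaxed molecules of the two sides at PBE0-D3(BJ)/def2-TZVP//B3LYP-D3(BJ)/def2-SVP in the gas phase.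

The remaining question is the height of the barrier across the methods. The barrier in electronic energy above the separated molecules in the gas phase, always with the saddle point and the minima on both sides as optimised at B3LYP-D3(BJ)/def2-SVP, comes to 6.5 kcal/mol at B3LYP-D3(BJ)/def2-SVP, 9.8 kcal/mol at B3LYP-D3(BJ)/def2-TZVP, 13.5 kcal/mol at M06-2X/def2-TZVP, 6.5 kcal/mol at PBE0-D3(BJ)/def2-SVP and 9.3 kcal/mol at PBE0-D3(BJ)/def2-TZVP. The blind forecast of 13.0 kcal/mol for the barrier in electronic energy above the separated molecules at PBE0-D3(BJ)/def2-TZVP//B3LYP-D3(BJ)/def2-SVP in the gas phase came out 3.7 kcal/mol too high.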